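Notes to self on the rearrangement of `C/[CH:6]=[CH:5]/[CH2:9][O:2]/[CH:7]=[CH:1]\OC(F)(F)F` to `C[C@H:6]([CH:5]=[CH2:9])[C@@H:1](OC(F)(F)F)[CH:7]=[O:2]`.

Start with what sits where. O2 is the ether oxygen in the middle of the chain. On one side it carries the methylene C9, which is joined to C5, and C5 is double-bonded to C6. C6 bears a methyl group. On the other side O2 is attached to C7, and C7 is double-bonded to C1. C1 bears the trifluoromethoxy group. The chain C1, C7, O2, C9, C5, C6 is thus six atoms long, with a double bond at each end and the oxygen in the interior.

Now the product. C1-C6 forms, joining the two chain ends. O2-C9 breaks, cutting the chain in the middle. C7-O2 rises to a double bond, which gives the aldehyde. C9-C5 rises to a double bond, which gives the terminal vinyl group. C1-C7 drops to a single bond, and C5-C6 drops to a single bond. C1 and C6 both end up as stereocentres, one carrying the trifluoromethoxy group and the other the methyl group. In the transition state the reacting atoms form a ring of six atoms, in a chair shape.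

Questions to carry along the path. Does everything happen in a single pass, or is there a stop on the way? Where in the stretch of bond changes does the transition state lie? How high is it? And of the bond that is made and the bond that is cut, which one moves ahead of the other?

Conventions, so that I do not mix things up later: the bond orders are of Wiberg's kind, in the IAO basis and the charges are IAO charges. For the energies, the level is B3LYP-D3(BJ)/def2-SVP in the gas phase and the energies are given in electronic energy, unless something else is named; a barrier is counted from the minimum at the reactant end of the path.

On the overall shape, the path runs in one stage.

The place to look at next is the top of the path, and the two distances to watch there are the gap between the chain ends and the stretched link from the oxygen to its methylene. In the calculation, 42% into the stretch of the path in which the bonds change, the electronic energy at B3LYP-D3(BJ)/def2-SVP in the gas phase stands at 24.4 kcal/mol above the minimum at the reactant end of the path; C1-C6 is 2.41 Å long (bond order 0.27), O2-C9 is 2.03 Å long (0.35). As for its position, judged by how far the bond changes have come, the transition state is central.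

For the height of the climb, the geometry level yields a 24.4 kcal/mol barrier in electronic energy above the minimum at the reactant end of the path at B3LYP-D3(BJ)/def2-SVP in the gas phase. A single-point energy on the same geometries gives a 30.5 kcal/mol barrier in electronic energy above the minimum at the reactant end of the path at ωB97M-V/def2-TZVP//B3LYP-D3(BJ)/def2-SVP in the gas phase.

Now the sequence question. Along the path C1-C6 lags behind O2-C9. To pin that down for each bond separately: O2-C9 reaches half of its change at 34% of the stretch of the path in which the bonds change, and C1-C6 reaches half of its change at 60% of that stretch.

What is left is the product end. The things to check there are the same two distances, and where the energy stands relative to the start. Near the end of the bond changes, 99% into the stretch of the path in which the bonds change, the electronic energy at B3LYP-D3(BJ)/def2-SVP in the gas phase stands at 1.8 kcal/mol below the minimum at the reactant end of the path; C1-C6 is 1.64 Å long (bond order 0.89), O2-C9 is 2.53 Å long (0.03).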